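`C1C[C@@]2(C([C:5](=[CH2:8])[C@H]1C2(C)C)=O)C(=O)NCC(C)C.C[CH:4]C`

The bond I must make is C8-C4, and I read it off the drawn step: `C1C[C@@]2(C([C:5](=[CH2:8])[C@H]1C2(C)C)=O)C(=O)NCC(C)C.C[CH:4]C>>C[CH:4](C)[CH2:8][C:5]1[C@H]2C(C)([C@@](C1=O)(CC2)C(=O)NCC(C)C)C`. As drawn, no bond breaks. C8-C5 turns into a single bond.

The change drawn is an addition of a carbon radical to the methylene end of an alkene that bears a carbonyl group.

Now the neighbours. C8 carries two hydrogens and is bonded to C5. C5 sits in the ring, between a ring carbon bearing one hydrogen and the ketone carbon. That ketone carbon is bonded to the ring carbon that carries the amide group. C4 carries one hydrogen and two methyl groups, and it holds the unpaired electron. In the product, C4 and C8 form a chain on C5, and C5 holds the unpaired electron, right beside the ketone carbon. So the unpaired electron changes carbon.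

I have three questions. How far apart are C8 and C4 in the transition state? How much has C8-C5 stretched there? And what does the climb cost?

I take the geometry now. Here I find C8-C4 measuring 2.40 Å at the transition state and C8-C5 at 1.34 Å at the transition state. For comparison I take C8-C5 at 1.32 Å at the reactant end. On the other side I note C8-C4 measuring 1.54 Å at the path's product end and C8-C5 at 1.48 Å at the product end.

Now the energy. The geometries and energies are those of a neural network potential named OrbMol v2. For what comes next, numbers mean gas-phase electronic energy, counted from the complex of both partners.

How high is the climb? I get a barrier that comes to 2.9 kcal/mol. Just one starting arrangement and conformer of the partners was followed.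

And where does the step finish? The calculation gives it a reaction energy of -33.3 kcal/mol between the path's two minima. The potential mimics ωB97M-V with def2-TZVPD.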